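`C[C@H:1]1[CH2:8][C:2](C(F)F)=[N:6]1>>C/[CH:1]=[N:6]\[C:2](C(F)F)=[CH2:8]`

`C[C@@H:1]1[CH2:8][C:2](CC#N)=[N:6]1>>C/[CH:1]=[N:6]\[C:2](CC#N)=[CH2:8]`

The two reactions shown share their class: either one, taken from left to right as drawn, is a four-electron ring opening of a 1-azetine.

The difluoromethyl member and the cyanomethyl member have the same reacting skeleton: on the left-hand side of each stands a four-membered ring of C1, C8, C2 and N6, with a methyl group on C1 and a double bond between C2 and N6. On the right-hand side of each stands an open chain in which C1 is bonded to N6, N6 to C2, and C2 to the methylene end C8. The ring bond C8-C1 breaks, and the right-hand side has no ring. C2-N6 drops to a single bond, while N6-C1 and C8-C2 each rise to a double bond. The one group that is changed is the substituent on C2: a difluoromethyl group in the one member, a cyanomethyl group in the other. On both sides it sits directly on C2, an atom whose bonds change, with N6 and C8 as the neighbours of C2.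

A difference of 1.0 kcal/mol or less is too close to call; above that, the lower reaction energy is the more negative or less positive one; a reaction energy is, for both members, the difference between the reactant and the product, each at its lowest located minimum, left-hand side subtracted from right-hand side; the structures of reactants and products were optimised once, in the gas phase, and both media use them; the reaction energies compared are electronic ones, from the single level B3LYP-D3(BJ)/def2-SVP.

In the gas phase, -7.0 kcal/mol is computed as the reaction energy of the difluoromethyl member, -5.9 kcal/mol as that of the cyanomethyl member: a difference of 1.1 kcal/mol, and the difluoromethyl member lies lower.

In a conductor-like polarizable continuum model of acetonitrile the reaction energy of the difluoromethyl member is -6.6 kcal/mol and that of the cyanomethyl member -4.8 kcal/mol: a difference of 1.8 kcal/mol, and the difluoromethyl member lies lower.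

Run the cyanomethyl member's reaction forwards and the difluoromethyl member's backwards, on paper: the energy of that exchange is the cyanomethyl member's reaction energy less the difluoromethyl member's.

The shifts from the gas phase to the conductor-like model of acetonitrile are +0.4 kcal/mol (the difluoromethyl member) and +1.1 kcal/mol (the cyanomethyl member); the difference reads +1.1 kcal/mol in the gas phase and +1.8 kcal/mol in the conductor-like model of acetonitrile and so changes by 0.7 kcal/mol.

In this class, where 313 pairs of 264 reactions are counted, signs aside, the median is 0.9 kcal/mol for a reaction energy's shift and 0.4 kcal/mol for a difference's change, and 0.8 kcal/mol bounds the change in eight pairs out of ten; a lower member is named in the gas phase in 232 pairs; in the conductor-like model of acetonitrile that member stays lower in 218, gives way in none, and the call is too close in 14; this pair was itself counted.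

On a further pair from this class, the difference in the gas phase is kept as the estimate in the conductor-like model of acetonitrile, with 0.8 kcal/mol either way covering eight cases out of ten; the ranking is kept in 218 of 232 ranked pairs; for a single reaction energy the median shift is 0.9 kcal/mol, two times the difference's 0.4 kcal/mol or more; the counts compare one setting with the other and give no verdict on the continuum model.

The rule, applied to this pair, misses by 0.7 kcal/mol, within the 0.8 kcal/mol allowed; and the difluoromethyl member keeps the lower reaction energy from the gas phase to the conductor-like model of acetonitrile.

How often such an estimate holds was counted on some computed cases of the class; for further cases it may hold less often.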